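In `C[B:6](C)[C@H:1]1[CH:5]=[CH:4][CH:7]=[C:3]1c1ccncc1>>C[B:6](C)[C@@:3]1(c2ccncc2)[CH:1]=[CH:5][CH:4]=[CH:7]1` one bond has to be made, B6-C3, and one has to be broken, B6-C1. The step drawn here, read from left to right, is a [1,5]-sigmatropic shift of a boryl group around a cyclopentadiene ring.

The reactant is a cyclopentadiene with substituents on two directly bonded ring atoms, C1 and C3. Its five-membered carbon ring runs C1, C5, C4, C7, C3 and back to C1. C1 is the one saturated ring carbon: it carries a hydrogen and the boron atom B6, and B6 carries two methyl groups besides. C3 belongs to a ring double bond and carries a pyridine ring, joined through the pyridine carbon opposite the nitrogen. The two ring double bonds of the reactant are C4-C5 and C3-C7, linked by the single bond C4-C7. As drawn, C1 is a stereocentre, with hydrogen, boron and the two different ring neighbours C3 and C5 around it.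

In the same step as the exchange at boron, the ring bonds reorganise. C1-C5 rises to a double bond and C7-C4 rises to a double bond, while C3-C7 drops to a single bond and C4-C5 drops to a single bond. The methyl groups and the pyridine ring take part in none of these changes, and B6 has three bonds on each side of the arrow. In the product the saturated ring carbon is C3, which bears both the boron atom and the pyridine ring, while C1 keeps its hydrogen and now belongs to a ring double bond.

Geometries from B3LYP-D3(BJ)/def2-SVP; on them electronic energies in the gas phase, barriers from the reactant at its lowest located minimum. Between B3LYP-D3(BJ)/def2-SVP and B3LYP-D3(BJ)/def2-TZVP this step's barrier moves by +0.7 kcal/mol: from 9.6 kcal/mol to 10.3 kcal/mol. Its class, 44 steps computed alike, has a median of +0.7 kcal/mol for that change, with eight of ten from +0.3 kcal/mol to +0.8 kcal/mol: this step lies inside that span. A next step of this class computed alike: its barrier at B3LYP-D3(BJ)/def2-SVP plus the class's median, give or take 0.4 kcal/mol, is what to expect at B3LYP-D3(BJ)/def2-TZVP: it held in eight of ten or more of these steps. For this step too the sum came within the allowance: 10.3 kcal/mol, 0.0 kcal/mol from its barrier at B3LYP-D3(BJ)/def2-TZVP; with nothing added the two barriers lie 0.7 kcal/mol apart; this step is one of the 44 steps counted.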